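Compound P is drawn as `c1cc(c(cc1)-c1ncnnc1[S:5][CH2:6][C:1](=[O:4])[N:7]1[CH2:3]Cc2c([CH2:2]1)cccc2)Cl`. From its chlorine-bearing benzene ring the path runs to a triazine ring, on through sulfur S5 and methylene C6, and reaches carbonyl carbon C1, whose neighbour N7 sits in a tetrahydroisoquinoline ring through C2 and C3. Compound Q is drawn as `c1c(C)ccc(c1)OCc1s[cH:14][c:15](n1)[CH2:10][N:8]([CH2:12]C(C)C)[C:11](=[O:9])[CH3:13]`. From its methylphenoxy end a methylene group leads to a thiazole ring, whose C15 holds methylene C10; C10 joins N8, which also carries an isobutyl chain through C12 and an acetyl group made up of C11, O9 and methyl C13. In each the step is a turn around the bond from carbon to nitrogen in a tertiary amide. At the moving part each carbonyl carbon holds its oxygen, an alkyl carbon and a nitrogen that carries a pair of methylene carbons. In compound P those methylene carbons belong to the same ring and C1 bears C6, which leads on to sulfur; in compound Q, C10 and C12 head separate open chains and C11 bears a plain methyl group. OrbMol v2 (a neural network potential) gave energies and geometries. C2 and C3 of compound P trade places: C2 is on the side of O4 at the start, C3 at the end. At the start the torsion O4-C1-N7-C3 of compound P is about 170°, at the transition state 61°, at the end about 10°. The torsion angle O4-C1-N7-C2 of compound P goes from about 0° at the start to -62° in the transition structure and to about 160° at the end. At the saddle point C2 and C3 of compound P straddle the carbonyl plane and lean toward O4. C1-N7 of compound P moves from 1.36 Å through 1.43 Å in the transition state to 1.37 Å. C1-O4 of compound P reads 1.20 Å at the saddle, against 1.22 Å at the start and 1.22 Å at the end. At the saddle point the angle sum at N7 of compound P comes to about 330°; it is 359° at the start and 355° at the end. A turn about C1-C6 of compound P comes with the motion: at the saddle point the torsion O4-C1-C6-S5 of compound P comes to 155°; it is about 80° at the start and about -100° at the end. Barriers count from the first minimum, in gas-phase electronic energy. This step carries a 13.0 kcal/mol barrier for compound P. Each barrier comes from one starting conformer only. The end minus the start of compound P comes to 0.9 kcal/mol, and the two count as level. The potential imitates ωB97M-V/def2-TZVPD. C10 and C12 of compound Q trade places: C10 is on the side of O9 at the start, C12 at the end. At the transition state the torsion angle O9-C11-N8-C10 of compound Q comes to 60°; it is about -5° at the start and about 175° at the end. At the saddle point the dihedral angle O9-C11-N8-C12 of compound Q comes to -67°; it is about -170° at the start and about 5° at the end. At the saddle point C10 and C12 of compound Q straddle the carbonyl plane and lean toward O9. C11-N8 of compound Q goes from 1.36 Å at the start to 1.44 Å in the transition structure and to 1.36 Å at the end. At the saddle point C11-C13 of compound Q comes to 1.50 Å; it is 1.51 Å at the start and 1.51 Å at the end. The angle sum at N8 of compound Q is 359° at the start, about 335° at the saddle point and 360° at the end. The group joined through C10-C15 of compound Q turns as well: the dihedral angle N8-C10-C15-C14 of compound Q goes from about 85° at the start to 85° at the transition state and to about 120° at the end. The step passes through a saddle point 18.2 kcal/mol above the start for compound Q. The step of compound Q ends 1.2 kcal/mol above its start. Each molecule has a single computed transition state here, and others may exist. The saddle point sits at 17.0 kcal/mol for the reverse step of compound Q. Compound Q has the higher barrier, 5.2 kcal/mol above that of compound P. Every bond of the drawings survives both steps. These molecules differ in more than the groups next to the axis.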